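Let me read the drawing. In `[CH2:3]=[N+:5]([O-:9])c1ccccc1` the nitrogen N5 carries a phenyl group, and in `[CH2:3]=[N+:5]([O-:9])C1CC1` it carries a cyclopropyl group. Everything else is shared. N5 is bonded to the methylene carbon C3 and to the oxygen O9. The partner is `C[C:7]1=[CH:6]C1`, a three-membered ring with a double bond between C7 and C6. C7 carries a methyl group and C6 a hydrogen. Here is the phenyl reaction: `c1ccc([N+:5](=[CH2:3])[O-:9])cc1.C[C:7]1=[CH:6]C1>>C[C@:7]12C[C@H:6]1[O:9][N:5](c1ccccc1)[CH2:3]2`.

I count the changes. C3-C7 forms. O9-C6 forms. C3-N5 drops to a single bond, and C7-C6 drops to a single bond. The new ring in the product holds C3, N5, O9, C6 and C7, five atoms.

Now I place the varied group. It stands on N5, and N5 takes on no new neighbour. C3 and O9 do, and both are bonded to N5. The group sits one bond away from each of them.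

I have three questions. How high is the barrier with each group? How long is each new bond at the transition state? How far has each new bond come?

Energies come in here, and I fix their terms: energies are given in electronic energy at ωB97M-V/def2-TZVP//B3LYP-D3(BJ)/def2-SVP in the gas phase, unless something else is named, and a barrier is counted from the separated molecules. Now the swap on N5. In the calculation, going from the phenyl member to the cyclopropyl member raises the barrier in electronic energy above the separated molecules at ωB97M-V/def2-TZVP//B3LYP-D3(BJ)/def2-SVP in the gas phase by 3.8 kcal/mol, from 5.6 kcal/mol to 9.4 kcal/mol.

I turn to the two transition states. For how far a bond has come I need a scale: bond orders are Wiberg bond orders in the IAO basis, at B3LYP-D3(BJ)/def2-SVP. As for position along the path, the transition state is early in both members.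

I take C3-C7 next. C3 is the carbon on N5, and this bond joins it to the carbon with the methyl group. For its length, C3-C7 at the transition state of the cyclopropyl member, 2.21 Å, is shorter than that bond at the transition state of the phenyl member, 2.32 Å. For its bond order, the share of its change in bond order that C3-C7 has made at the transition state of the phenyl member, 26%, is smaller than that at the transition state of the cyclopropyl member, 32%.

Now O9-C6, the bond from the oxygen on N5 to the other ring carbon. On length, O9-C6 at the transition state of the phenyl member, 2.29 Å, is longer than that bond at the transition state of the cyclopropyl member, 2.23 Å. On bond order, the share of its change in bond order that O9-C6 has made at the transition state of the phenyl member, 22%, and that at the transition state of the cyclopropyl member, 27%, are about the same.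

Inside the phenyl member I compare the two new bonds. C3-C7 and O9-C6 are about equally far along at the transition state of the phenyl member.

Where does each step end? The calculation finds that the reaction energy in electronic energy between the separate, relaxed molecules of the two sides at ωB97M-V/def2-TZVP//B3LYP-D3(BJ)/def2-SVP in the gas phase for the phenyl member, -60.5 kcal/mol, is lower than that for the cyclopropyl member, -55.8 kcal/mol.

The calculation also holds a second pair of barriers: the barrier in electronic energy above the separated molecules at B3LYP-D3(BJ)/def2-SVP in the gas phase for the cyclopropyl member, 4.4 kcal/mol, is higher than that for the phenyl member, 0.3 kcal/mol.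

Does the barrier go with the C3-C7 distance at the transition state?

In this pair the lower barrier in electronic energy above the separated molecules at ωB97M-V/def2-TZVP//B3LYP-D3(BJ)/def2-SVP in the gas phase goes with the longer C3-C7 distance at the transition state.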